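I take the step as drawn: `CC(C)C/[CH:6]=[CH:7]/[CH2:2][SiH3:8]>>CC(C)C[C@@H:6]([CH:7]=[CH2:2])[SiH3:8]`. Two bonds carry my bookkeeping. Si8-C6 has to form. Si8-C2 has to break. Silicon changes its carbon partner, and Si8 stands in both bonds. The step drawn here, read from left to right, is a 1,3-silyl shift of an allylsilane.

I read the left side now: `CC(C)C/[CH:6]=[CH:7]/[CH2:2][SiH3:8]`. Si8 carries three hydrogens. Si8 is bonded to C2, a methylene carbon. C2 is bonded to C7. C7 is doubly bonded to C6. C6 carries one hydrogen and the isobutyl group. That gives me a chain of three carbons, C2, C7 and C6, with silicon at the C2 end.

Now the right side: `CC(C)C[C@@H:6]([CH:7]=[CH2:2])[SiH3:8]`. Si8 is bonded to C6. C6 carries four different groups: a hydrogen, the silyl group, the isobutyl group and C7. It is a stereocentre, drawn with one configuration. C7 is doubly bonded to C2, and C2 is a methylene end. C7 bears one hydrogen on both sides. The three carbons are joined in the same sequence on both sides. The double bond has a new place as well. C2-C7 rises to a double bond. C7-C6 drops to a single bond. Both sides are neutral as drawn. The isobutyl group and the three hydrogens on silicon are the same on both sides. I count one bond to silicon made and one bond to silicon broken. I write that tally down and move on.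

That settles the drawing. The rest needs the calculation. The level is B3LYP-D3(BJ)/def2-SVP in the gas phase and the energies are given in electronic energy, unless something else is named; a barrier is counted from the minimum at the reactant end of the path. Bond orders are Wiberg bond orders in the IAO basis.

I watch Si8 and its two carbons, C6 and C2. 24% into the stretch of the path in which the bonds change, the electronic energy at B3LYP-D3(BJ)/def2-SVP in the gas phase stands at 36.7 kcal/mol above the minimum at the reactant end of the path; Si8-C6 is 2.54 Å long (bond order 0.08), Si8-C2 is 2.05 Å long (0.69).

I stay with Si8 for the next stretch. Where does the transition state lie? The transition state lies at 52% of the stretch of the path in which the bonds change. What do Si8-C6 and Si8-C2 look like at that point? 52% into the stretch of the path in which the bonds change, the electronic energy at B3LYP-D3(BJ)/def2-SVP in the gas phase stands at 50.8 kcal/mol above the minimum at the reactant end of the path; Si8-C6 is 2.31 Å long (bond order 0.27), Si8-C2 is 2.32 Å long (0.27).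

How high is the transition state? The calculation gives a barrier of 50.8 kcal/mol in electronic energy above the minimum at the reactant end of the path at B3LYP-D3(BJ)/def2-SVP in the gas phase. Beside it stands a barrier of 48.4 kcal/mol in electronic energy above the minimum at the reactant end of the path at ωB97M-V/def2-TZVP//B3LYP-D3(BJ)/def2-SVP in the gas phase.

How far have the bond changes come at the transition state? Judged by how far the bond changes have come at the transition state, 51% on average (under 40% early, over 60% late), the transition state is central; the per cent of the stretch says where it lies on the way, which is another measure. The path runs in one stage.

Now I return to Si8, with C6 and C2. 97% into the stretch of the path in which the bonds change, the electronic energy at B3LYP-D3(BJ)/def2-SVP in the gas phase stands at 23.3 kcal/mol above the minimum at the reactant end of the path; Si8-C6 is 1.97 Å long (bond order 0.80), Si8-C2 is 2.75 Å long (0.06). At 97% of that stretch the path is not yet at its end: the energy there lies 18.6 kcal/mol above the minimum at the product end of the path. The calculation finds a reaction energy in electronic energy between the minima at the two ends of the path at B3LYP-D3(BJ)/def2-SVP in the gas phase that comes to 4.7 kcal/mol.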